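How high is the barrier when this oxoketene meets the alkyne, and how far does that number differ from level to level?

Look first at the groups in the drawing: `CC(=O)c1ccc([C:9](=[O:3])[CH:6]=[C:1]=[O:8])cc1.C[C:10]#[CH:5]>>CC(=O)c1ccc(-[c:9]2[o:3][c:10](C)[cH:5][c:1](=[O:8])[cH:6]2)cc1`. Take the left partner. C1 is the ketene carbon, double-bonded to O8 and to C6. C6 carries one hydrogen and links C1 to C9. C9 is a carbonyl carbon with O3 on it, and its other substituent is a benzene ring that carries an acetyl group para to C9. In the alkyne, C10 bears the methyl group and C5 bears a hydrogen.

Two bonds form: O3-C10 and C1-C5. The methyl-bearing end of the alkyne meets the carbonyl oxygen, and the hydrogen-bearing end meets the ketene carbon. Along the chain, O3-C9 drops to a single bond, C9-C6 rises to a double bond and C6-C1 drops to a single bond, while the alkyne's C5-C10 drops to a double bond. The product has a six-membered ring of C9, O3, C10, C5, C1 and C6, with O8 as a carbonyl oxygen on C1.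

The step drawn here, read from left to right, is a [4+2] cycloaddition of an alpha-oxoketene with an alkyne to a 4H-pyran-4-one.

Two questions are open. How high does the saddle point stand above the separated molecules? And how far does that figure differ when other levels are applied to the same structures?

The saddle point and the minima on both sides were optimised at B3LYP-D3(BJ)/def2-SVP, and every other level here is a single point on those structures. Throughout, energies are given in electronic energy at B3LYP-D3(BJ)/def2-SVP in the gas phase, unless something else is named, and a barrier is counted from the separated molecules. For the saddle point of this step, the calculation finds a barrier in electronic energy above the separated molecules at B3LYP-D3(BJ)/def2-SVP in the gas phase that comes to 12.0 kcal/mol. The step as a whole comes with a reaction energy in electronic energy between the separate, relaxed molecules of the two sides at B3LYP-D3(BJ)/def2-SVP in the gas phase that comes to -63.9 kcal/mol.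

Now take the basis sets one after another, starting with B3LYP-D3(BJ)/6-31G(d). The saddle point then carries a barrier in electronic energy above the separated molecules at B3LYP-D3(BJ)/6-31G(d)//B3LYP-D3(BJ)/def2-SVP in the gas phase that comes to 10.1 kcal/mol. Set against B3LYP-D3(BJ)/def2-SVP, B3LYP-D3(BJ)/6-31G(d)//B3LYP-D3(BJ)/def2-SVP lowers the barrier, counted from the separated molecules, by 1.9 kcal/mol, both in electronic energy in the gas phase. For the step as a whole, the single points yield a reaction energy in electronic energy between the separate, relaxed molecules of the two sides at B3LYP-D3(BJ)/6-31G(d)//B3LYP-D3(BJ)/def2-SVP in the gas phase that comes to -65.4 kcal/mol.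

Next comes B3LYP-D3(BJ)/def2-TZVP. Its single point on the saddle point yields a barrier in electronic energy above the separated molecules at B3LYP-D3(BJ)/def2-TZVP//B3LYP-D3(BJ)/def2-SVP in the gas phase that comes to 15.2 kcal/mol. Set against B3LYP-D3(BJ)/def2-SVP, B3LYP-D3(BJ)/def2-TZVP//B3LYP-D3(BJ)/def2-SVP raises the barrier, counted from the separated molecules, by 3.3 kcal/mol, both in electronic energy in the gas phase. The step as a whole then carries a reaction energy in electronic energy between the separate, relaxed molecules of the two sides at B3LYP-D3(BJ)/def2-TZVP//B3LYP-D3(BJ)/def2-SVP in the gas phase that comes to -56.7 kcal/mol.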